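`[H]/N=C\[C:4](=[N:8]/[H])[CH:3](/[C:7](C)=N/[H])[NH2:9]`

In the reactant, C3 bears one hydrogen and an amino group with N9 as its nitrogen, and it stands between two imine carbons: C4, doubly bonded to N8, and C7, which carries a methyl group and a double bond to an unlabelled nitrogen. The step is drawn as `[H]/N=C\[C:4](=[N:8]/[H])[CH:3](/[C:7](C)=N/[H])[NH2:9]>>[H]/N=C\[C:4]([NH2:8])(/[C:7](C)=N/[H])/[CH:3]=[N:9]/[H]`. What changes in this step is this: a carbon-carbon bond forms, a hydrogen-nitrogen bond forms, a carbon-carbon bond breaks, a hydrogen-nitrogen bond breaks, a carbon-nitrogen single bond becomes a double bond and a carbon-nitrogen double bond becomes a single bond; the class of this step holds steps that start from one molecule, taken from two public data sets and computed anew, that share one pattern of such changes with it. The sorting looks at the changing bonds and at which of them share an atom, at nothing beyond in the molecule; the members hold up to 10 non-hydrogen atoms. Beyond C3 and N8, C4 carries a further imine carbon, unlabelled and bearing one hydrogen. N8 bears one hydrogen, and N9 bears two, one of which is H9. Both molecules are neutral as drawn. At the carbon skeleton, C3-C7 breaks and C4-C7 forms, with C7 as the atom common to both bonds. In the same step, N9-H9 breaks and N8-H9 forms, with H9 passing from one nitrogen to the other. C3-N9 rises to a double bond, and C4-N8 drops to a single bond. New in the product are an amino group on C4, which bears no hydrogen and has four non-hydrogen neighbours, and an imine end at C3, with one hydrogen on C3 and one on N9. The two barriers told here count from the minimum at the reactant end of the path; in this class one molecule passes through the saddle point; all at B3LYP-D3(BJ)/def2-SVP in the gas phase, the geometries and harmonic frequencies too. At absolute zero the vibrations still hold energy, the zero-point energy; its change up to the saddle point corrects the electronic barrier. A correction of -3.2 kcal/mol leads from this step's barrier of 51.5 kcal/mol in electronic energy to 48.3 kcal/mol with zero-point energy. Among 39 steps of this class the correction runs from -4.8 kcal/mol to -2.6 kcal/mol in four cases of five, with -3.5 kcal/mol as its median; the step told here lies inside that range. A margin of 1.3 kcal/mol around the electronic barrier less 3.5 kcal/mol took in at least four in five of these steps: keep it for a further step. Applied here the rule yields 48.0 kcal/mol, the calculation 48.3 kcal/mol; that leaves 0.3 kcal/mol, which is inside the margin.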